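`CS[C:11]1=[C:3](C)[C@:6]2(Cl)[C:2](=O)[O:7][C@H:8]1[CH:1]=[CH:4]2>>O=[C:2]=[O:7].CS[c:11]1[cH:8][cH:1][cH:4][c:6](Cl)[c:3]1C`

`CS[C:11]1=[C:3](C)[C@@:6]2(C(F)(F)F)[C:2](=O)[O:7][C@@H:8]1[CH:1]=[CH:4]2>>O=[C:2]=[O:7].CS[c:11]1[cH:8][cH:1][cH:4][c:6](C(F)(F)F)[c:3]1C`

One class holds both reactions shown: taken from left to right as drawn, either one is a retro-Diels-Alder loss of carbon dioxide from the bicyclic adduct of a 2-pyrone and an alkyne.

The chloro member and the trifluoromethyl member share one skeleton on the left-hand side: a bicyclic lactone with the bridgehead carbons C6 and C8. Three bridges join these two atoms: the carbonyl carbon C2 with the ring oxygen O7, the pair C3 and C11, and the pair C4 and C1. C3 bears a methyl group and C11 a methylthio group. The right-hand side of each reaction holds two molecules: carbon dioxide, which contains C2 and O7, and a substituted benzene, whose ring consists of C3, C11, C8, C1, C4 and C6. C6-C2 and C8-O7 break. No pair of atoms that is unbonded on the left-hand side is bonded on the right-hand side. O7-C2 rises to a double bond. C6-C4, C6-C3, C1-C8 and C8-C11 gain double-bond character as bonds of the benzene ring. C4-C1 and C3-C11, drawn double on the left-hand side, are ring bonds on the right-hand side. The changed group stands on C6: a chlorine atom in the chloro member, and a trifluoromethyl group, bonded through its carbon, in the trifluoromethyl member. It therefore sits directly on an atom whose bonds change, at a bridgehead on the left-hand side and on the ring carbon between C3 and C4 on the right-hand side. C8-O7 lies at the other bridgehead, and C8 stands across the benzene ring from C6.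

Structures are not part of the comparison: reactants and products are the gas-phase ones in both media; only the medium changes; the reaction energies stay electronic and at B3LYP-D3(BJ)/def2-SVP; both reaction energies are defined alike: the difference between the separate, relaxed molecules of the two sides, with the left-hand side subtracted; reaction energies are ranked with their signs, the more negative being the lower, and not ranked at 1.0 kcal/mol or less apart.

The reaction energies in the gas phase are -48.5 kcal/mol (the chloro member) and -46.0 kcal/mol (the trifluoromethyl member): a difference of 2.5 kcal/mol, and the chloro member lies lower.

In a conductor-like polarizable continuum model of acetonitrile the chloro member shows a reaction energy of -46.1 kcal/mol, the trifluoromethyl member one of -44.0 kcal/mol: the chloro member is lower in reaction energy by 2.1 kcal/mol.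

Run the trifluoromethyl member's reaction forwards and the chloro member's backwards, on paper: the energy of that exchange is the trifluoromethyl member's reaction energy less the chloro member's.

The chloro member's reaction energy shifts by +2.4 kcal/mol between the gas phase and the conductor-like model of acetonitrile; the trifluoromethyl member's shifts by +2.0 kcal/mol; that takes the difference from +2.5 kcal/mol to +2.1 kcal/mol: a change of 0.4 kcal/mol.

For this class the count runs over 326 pairs, which draw on 245 reactions: a reaction energy shifts by 3.1 kcal/mol in the median, a difference by 0.3 kcal/mol (sizes only); eight in ten differences change by 0.5 kcal/mol at most; of 247 pairs with a lower member in the gas phase, that member is still the lower in the conductor-like model of acetonitrile in 234, the other one in none, and the call is too close in 13; this pair was itself counted.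

For a pair of the class that was not counted, no correction is applied: the difference in the gas phase is taken over in the conductor-like model of acetonitrile, and eight times out of ten that misses by 0.5 kcal/mol or less; of the 247 ranked pairs the ranking survives in 234; for a single reaction energy the median shift is 3.1 kcal/mol, two times the difference's 0.3 kcal/mol or more; the counts compare one setting with the other and give no verdict on the continuum model.

The rule, applied to this pair, misses by 0.4 kcal/mol, within the 0.5 kcal/mol allowed; the ranking is the same both times: the chloro member lies lower in the gas phase and in the conductor-like model of acetonitrile.

How often such an estimate holds was counted on some computed cases of the class; for further cases it may hold less often.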